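`C[CH2:6][OH:8].COC[C:9](c1ccccn1)=[O:3]>>C[CH:6]=[O:8].COC[C@@H:9](c1ccccn1)[OH:3]`

`C[CH2:6][OH:8].COC[C:9](c1ccc(Br)cc1)=[O:3]>>C[CH:6]=[O:8].COC[C@H:9](c1ccc(Br)cc1)[OH:3]`

Read from left to right, both reactions drawn here are of one class: each is an uncatalysed transfer of two hydrogens from an alcohol to a carbonyl group.

In both reactions the alcohol is ethanol, whose C6 carries the hydrogen H6 and whose O8 carries the hydrogen H8, and the carbonyl partner is a ketone with C9 doubly bonded to O3. One substituent on C9 is a methoxymethyl group, present in both ketones. Two bonds form, H6-C9 and H8-O3, and two break, H6-C6 and O8-H8. H6 thus passes from C6 of the alcohol to C9 of the ketone, and H8 passes from O8 to O3. C6-O8 rises to a double bond, and C9-O3 drops to a single bond. The one group that is changed is the other substituent on C9, an atom that gains a bond. In the 2-pyridyl member this substituent is a pyridine ring, joined to C9 through the ring carbon next to the ring nitrogen. In the 4-bromophenyl member it is a benzene ring joined to C9, with bromine on the ring carbon opposite the point of attachment. Neither ring has a bond that forms or breaks. The products of both members are acetaldehyde, from ethanol, and a secondary alcohol in which C9 bears the former H6, a hydroxyl group made of O3 and the former H8, the methoxymethyl group and the ring. C9 is thereby a stereocentre, and each product is drawn as one enantiomer.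

The kind of energy and the medium stay the same throughout: electronic energy, in the gas phase; for either member a barrier is the height above the separated molecules; at 1.0 kcal/mol or less a gap counts as too close to call; no structure is optimised anew for either level: the geometries are those of B3LYP-D3(BJ)/def2-SVP.

At B3LYP-D3(BJ)/def2-SVP one finds a barrier of 20.3 kcal/mol for the 2-pyridyl member and of 21.6 kcal/mol for the 4-bromophenyl member; the gap is 1.3 kcal/mol, and the lower barrier is the 2-pyridyl member's.

For the 2-pyridyl member the barrier at ωB97M-V/def2-TZVP is 28.8 kcal/mol, for the 4-bromophenyl member it is 29.7 kcal/mol: the two lie 0.9 kcal/mol apart, too close to call.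

Set against B3LYP-D3(BJ)/def2-SVP, ωB97M-V/def2-TZVP moves the 2-pyridyl member's barrier by +8.5 kcal/mol and the 4-bromophenyl member's by +8.1 kcal/mol; the gap, the 4-bromophenyl member's barrier less the 2-pyridyl member's, goes from +1.3 kcal/mol to +0.9 kcal/mol: a move of 0.4 kcal/mol.

Over 271 counted pairs, made of 267 reactions of this class, by size, the median move is 9.2 kcal/mol for a barrier and 0.4 kcal/mol for a gap, and eight gaps of ten move by 0.9 kcal/mol or less; 163 of the pairs have a gap that is called at B3LYP-D3(BJ)/def2-SVP: at ωB97M-V/def2-TZVP the order is kept in 126 of these, turned round in none and too close to call in 37; this pair is among those counted.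

Where a further pair of the class comes in, the gap at ωB97M-V/def2-TZVP is estimated as the gap at B3LYP-D3(BJ)/def2-SVP, plus or minus 0.9 kcal/mol in eight cases of ten; against a gap's 0.4 kcal/mol, a barrier's own median move is 9.2 kcal/mol: twice as much or more; none of these numbers says how accurate either level is.

For this pair the gap's move is 0.4 kcal/mol: within the 0.9 kcal/mol that covers eight cases of ten; and the order that is called at B3LYP-D3(BJ)/def2-SVP cannot be called at ωB97M-V/def2-TZVP.

How often such an estimate holds was counted on some computed cases of the class; for further cases it may hold less often.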